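The pyridine in `C[Si](C)(C)Oc1cccc[n:1]1.[CH2:2]1[O:5][O:6]1>>C[Si](C)(C)Oc1cccc[n+:1]1[O-:5].[CH2:2]=[O:6]` carries a trimethylsilyloxy group on the ring carbon next to its nitrogen, N1. So the group stands right beside the atom that takes up oxygen. The other partner is a three-membered ring built from one methylene carbon, C2, and two oxygens, O5 and O6. Silicon and its three methyl groups are drawn alike on both sides.

Reading across the arrow, N1-O5 forms, O5-O6 breaks and O5-C2 breaks. O6 stays on C2, and O6-C2 rises to a double bond. Formaldehyde is the second product, and in the first product N1 has a positive formal charge and O5 a negative one. The step drawn here, read from left to right, is an oxidation of a pyridine at nitrogen to its N-oxide by a dioxirane.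

What does it cost to carry O5 across to N1, and how much energy does the whole change release? How far does each answer differ from one level to the next? The saddle point and the minima on both sides were optimised at B3LYP-D3(BJ)/def2-SVP, and every other level here is a single point on those geometries. The level is B3LYP-D3(BJ)/def2-SVP in the gas phase, the energies are given in electronic energy and a barrier is counted from the separated molecules, unless something else is named.

The step comes with a 5.2 kcal/mol barrier at B3LYP-D3(BJ)/def2-SVP in the gas phase, in electronic energy, above the separated molecules. The first single point gives a 14.9 kcal/mol barrier at ωB97X-D/def2-SVP//B3LYP-D3(BJ)/def2-SVP in the gas phase, in electronic energy, above the separated molecules. A second brings a 14.5 kcal/mol barrier at ωB97X-D/6-311+G(d,p)//B3LYP-D3(BJ)/def2-SVP in the gas phase, in electronic energy, above the separated molecules. A third carries a 19.6 kcal/mol barrier at ωB97M-V/def2-TZVP//B3LYP-D3(BJ)/def2-SVP in the gas phase, in electronic energy, above the separated molecules. The fourth ends the series with a 23.1 kcal/mol barrier at M06-2X/def2-TZVP//B3LYP-D3(BJ)/def2-SVP in the gas phase, in electronic energy, above the separated molecules.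

Now the products. The step comes out with a -32.4 kcal/mol reaction energy at B3LYP-D3(BJ)/def2-SVP in the gas phase, in electronic energy, between the separate, relaxed molecules of the two sides. Taken in the same order, the first two single points give a -29.3 kcal/mol reaction energy at ωB97X-D/def2-SVP//B3LYP-D3(BJ)/def2-SVP in the gas phase, in electronic energy, between the separate, relaxed molecules of the two sides, then a -28.8 kcal/mol reaction energy at ωB97X-D/6-311+G(d,p)//B3LYP-D3(BJ)/def2-SVP in the gas phase, in electronic energy, between the separate, relaxed molecules of the two sides. The remaining two give a -25.2 kcal/mol reaction energy at ωB97M-V/def2-TZVP//B3LYP-D3(BJ)/def2-SVP in the gas phase, in electronic energy, between the separate, relaxed molecules of the two sides, then a -24.3 kcal/mol reaction energy at M06-2X/def2-TZVP//B3LYP-D3(BJ)/def2-SVP in the gas phase, in electronic energy, between the separate, relaxed molecules of the two sides.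

How far does each single point stand from the level of the geometries? For the first, in electronic energy in the gas phase, the change from B3LYP-D3(BJ)/def2-SVP to ωB97X-D/def2-SVP//B3LYP-D3(BJ)/def2-SVP raises the barrier, counted from the separated molecules, by 9.7 kcal/mol. For the second, in electronic energy in the gas phase, the change from B3LYP-D3(BJ)/def2-SVP to ωB97X-D/6-311+G(d,p)//B3LYP-D3(BJ)/def2-SVP raises the barrier, counted from the separated molecules, by 9.3 kcal/mol. For the third, in electronic energy in the gas phase, the change from B3LYP-D3(BJ)/def2-SVP to ωB97M-V/def2-TZVP//B3LYP-D3(BJ)/def2-SVP raises the barrier, counted from the separated molecules, by 14.4 kcal/mol. For the fourth, in electronic energy in the gas phase, the change from B3LYP-D3(BJ)/def2-SVP to M06-2X/def2-TZVP//B3LYP-D3(BJ)/def2-SVP raises the barrier, counted from the separated molecules, by 17.9 kcal/mol.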